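`[H]/[N:7]=[N+:2](/[CH:9]=O)[CH-:4]C`

Let us start with the ring of three atoms that the reacting atoms form at the saddle point: N2, C4 and C9. We draw the starting structure, `[H]/[N:7]=[N+:2](/[CH:9]=O)[CH-:4]C`, on the left of the board. N2 carries the formal positive charge and holds three neighbours: N7 through a double bond, the formyl carbon C9, and the carbanionic carbon C4, which bears a methyl group and the formal negative charge. On the right we draw `[H]/[N:7]=[N:2]\[CH:4](C)[CH:9]=O`. Here the formyl group stands on C4, both formal charges are gone, and N2 keeps only N7 and C4 as neighbours.

Reading the two drawings against each other, the bookkeeping is short. C4-C9 forms and C9-N2 breaks. The formyl group moves from nitrogen to the neighbouring carbon, and that is the whole step: one bond made, one bond lost, and a triangle of atoms in between.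

Now the questions we write beside the drawing. How high is the barrier for this shift? How much does that number move when we keep the optimised structures and change only the level at which their energies are evaluated? What does the dispersion term contribute to the climb? And how does the energy of the far minimum compare with that of the near one at each of these levels?

Before any energy goes on the board we fix our convention: unless something else is named, an energy here is an electronic energy at B3LYP-D3(BJ)/def2-SVP in the gas phase, and a barrier is counted from the minimum at the reactant end of the path.

We take the barriers in the order of the names, the plain hybrid next to its dispersion-corrected form, then the remaining level. In the calculation, on the geometries optimised at B3LYP-D3(BJ)/def2-SVP, the saddle point's and those of the minima on both sides, the barrier in electronic energy above the minimum at the reactant end of the path in the gas phase comes to 24.0 kcal/mol at B3LYP-D3(BJ)/def2-SVP, 23.6 kcal/mol at B3LYP/def2-SVP and 22.9 kcal/mol at ωB97M-V/def2-TZVP.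

The reaction energies get their own corner of the board. The geometry's own level yields a -17.4 kcal/mol reaction energy in electronic energy between the minima at the two ends of the path at B3LYP-D3(BJ)/def2-SVP in the gas phase. With the dispersion term left out we have a -17.1 kcal/mol reaction energy in electronic energy between the minima at the two ends of the path at B3LYP/def2-SVP//B3LYP-D3(BJ)/def2-SVP in the gas phase. The third entry is a -22.8 kcal/mol reaction energy in electronic energy between the minima at the two ends of the path at ωB97M-V/def2-TZVP//B3LYP-D3(BJ)/def2-SVP in the gas phase.

That leaves the question about dispersion, and for the climb to the triangle the computed result is this: at B3LYP-D3(BJ)/def2-SVP, in electronic energy, the D3(BJ) dispersion term moves the barrier, counted from the minimum at the reactant end of the path, by 0.4 kcal/mol, which counts as about the same.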